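Note to self, the step to keep in mind: `O=C1C(CC)([C@H](Oc2ccc(cc2)C(O)=O)N1C(=O)NCc1cc[c:8](N)[cH:2][cH:4]1)CC.[CH3:9]>>c1(C(=O)O)ccc(cc1)O[C@@H]1N(C(C1(CC)CC)=O)C(NCC1=CC=[C:8](N)[C@H:2]([CH3:9])[CH:4]1)=O`.

First thought on seeing these structures: the forecaster pictured a methyl radical adding to a ring carbon ortho to an amino group. What happens here is an addition of a small carbon radical to a carbon of a six-membered aromatic ring. The forecaster reasoned that the ring would give up its aromatic character while the new bond formed, so the step should have a real barrier. It expected a transition state close to the reactants, with the methyl radical only beginning to pyramidalize. The forecaster argued that the amino group on C8 should stabilize the developing spin density. It judged that a nearly neutral methyl radical would get little polar help from the ring. The forecaster concluded that the amino group should lower the electronic barrier only slightly against plain benzene. It reasoned that the urea chain and the distant lactam and benzoic acid parts should matter little. The forecaster reasoned that two species becoming one at standard state should add a penalty in free energy through lost translation and rotation and a higher zero-point energy. The forecaster reasoned that the free energy barrier should be that electronic barrier plus the penalty. For the forming bond, the forecaster expected a long distance at so early a transition state. It also expected the slight activation by the amino group to stretch that bond marginally beyond the benzene case.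

Back to the drawing. C2 is a ring carbon bonded to C4 and C8, and C8 carries the amino group. In the product C2 holds the methyl carbon C9 and one hydrogen. C2-C9 forms, and C4-C2 and C2-C8 each drop to a single bond.

Energies next: counting starts at the separate molecules, in gas-phase free energy (low modes treated after Grimme, at 298 K and 1 atm). Both energies and geometries were obtained with the neural network potential OrbMol v2. The calculation gives the step an 18.4 kcal/mol barrier. The blind guess of 18.0 kcal/mol for the barrier was 0.4 kcal/mol too low. The step also comes with a reaction energy that comes to -4.2 kcal/mol between the isolated, relaxed molecules of both sides. The barrier belongs to a single initial conformer.

Now the geometry around C2. The ring bonds at this carbon appear with C4-C2 at 1.38 Å at the path's start and C2-C8 at 1.39 Å in the path's first minimum. The same pair shows C4-C2 of length 1.41 Å at the transition state and C2-C8 at 1.42 Å at the saddle point. Then it has C4-C2 measuring 1.50 Å in the path's last minimum and C2-C8 at 1.50 Å in the path's last minimum.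

Now the new bond. It comes with a C2-C9 separation of 1.55 Å at the product end. In the calculation the same bond stands with C2-C9 at 2.19 Å in the transition state. The guess of 2.30 Å for C2-C9 ended up 0.11 Å too long. The potential was trained to match ωB97M-V with def2-TZVPD. The energy of the separated reactants was raised by four tenths of a kcal/mol, a correction fitted to DFT on related steps.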